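Start with the bonds that have to be made and broken: which are they, by their atom labels, in `C/[N+:4]([CH2-:2])=[CH:9]/C#N.C/[CH:6]=[CH:8]/C=O>>C[N:4]1[CH2:2][C@@H:6](C)[C@H:8](C=O)[C@H:9]1C#N`? The step drawn here, read from left to right, is a 1,3-dipolar cycloaddition of an azomethine ylide to an alkene.

You have two molecules on the left, so take them one at a time. In the ylide, `[CH2-:2]/[N+:4](C)=[CH:9]\C#N`, read along the chain of three atoms C2, N4 and C9. C2 is a methylene end, a carbon with two hydrogens and a formal negative charge. N4, in the middle, carries the formal positive charge and a methyl group, with a single bond to C2 and a double bond to C9. C9 bears one hydrogen and a cyano group.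

And the alkene, `C/[CH:6]=[CH:8]/C=O`? Its double bond runs between C6 and C8. C6 bears a methyl group and one hydrogen, C8 bears an aldehyde group and one hydrogen, and as drawn those two groups lie trans across the double bond.

Now, what has to change? Two bonds form. The new bond C9-C8 links the cyano-bearing end of the ylide to the carbon with the aldehyde group, and the new bond C2-C6 links the methylene end to the carbon with the methyl group. In the same step, C8-C6 drops to a single bond.

What do you find on the right, in `C[C@@H:6]1[CH2:2][N:4](C)[C@H:9](C#N)[C@H:8]1C=O`? A neutral five-membered ring of N4, C2, C6, C8 and C9. N4 has three single bonds, one of them to its methyl group, and C2 is a ring methylene. C6, C8 and C9 are stereocentres as drawn, each with one hydrogen, bearing the methyl, aldehyde and cyano groups respectively.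

Geometries from B3LYP-D3(BJ)/def2-SVP; on them electronic energies in the gas phase, barriers from the complex of the two partners. At B3LYP-D3(BJ)/def2-SVP the saddle point lies 8.1 kcal/mol below the separated molecules and above the complex to which they first bind, 11.1 kcal/mol below them: the barriers here count from that complex. Keep basis-set superposition in mind: with a double-zeta basis, partners that sit close use each other's basis functions, so the complex and the saddle point both come out a few kcal/mol too low relative to the separated molecules. +2.1 kcal/mol: by so much this step's barrier moves from B3LYP-D3(BJ)/def2-SVP, 3.0 kcal/mol, to ωB97M-V/def2-TZVP, 5.1 kcal/mol. The class's own record, 308 steps computed alike: a median move of +1.5 kcal/mol, eight of ten from +0.4 kcal/mol to +2.5 kcal/mol: this step lies inside that span. In eight of ten or more of these steps the class's median, added to the barrier at B3LYP-D3(BJ)/def2-SVP, gave the barrier at ωB97M-V/def2-TZVP to within 1.1 kcal/mol: on a next step of the class computed alike allow for that much. This step's own sum, 4.5 kcal/mol, misses its barrier at ωB97M-V/def2-TZVP by 0.6 kcal/mol: within the allowance; with nothing added the two barriers lie 2.1 kcal/mol apart; this step is one of the 308 steps counted.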